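The forecaster thought of a ring the moment it saw the structures. They are these: `CC(C)(C)[S@:5](=[O:9])[S:3][CH2:8]c1ccco1>>CC(C)(C)[S:5][OH:9].c1coc([CH:8]=[S:3])c1`. As drawn, from left to right, this step is a syn elimination of a thiosulfinate over five centres, giving a thiocarbonyl compound and a sulfenic acid.

On the left, S5 carries a tert-butyl group, the oxygen O9 and the sulfur S3. S3 is joined to C8, and C8 bears two hydrogens, one of them H8, and a furan ring. On the right stand two molecules. One keeps the tert-butyl group on S5 and now has the former H8 on O9. The other keeps the furan ring on C8, with S3 now doubly bonded to C8. To get there, the H8-O9 bond forms, the H8-C8 bond breaks and the S3-S5 bond breaks. C8-S3 rises to a double bond, and S5-O9 drops to a single bond.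

The forecaster pictured O9, S5, S3, C8 and H8 closing that ring. It reasoned that no charge separation would be needed. The forecaster thought that electrons should flow round the ring in a cycle. The forecaster argued that the furyl ring should conjugate with the forming thiocarbonyl group and lower the transition state. It also reasoned that the electron-releasing tert-butyl group should weaken the sulfur-sulfur bond. The forecaster judged the sulfur-sulfur bond to be long and soft. Stretching it should cost less than stretching a carbon-carbon bond in a comparable hydrocarbon. The forecaster concluded that the barrier should lie clearly under that of the hydrocarbon case.

For the geometry, it expected a hydrogen transfer roughly midway. The forecaster expected H8-O9 to be distinctly longer than in a finished sulfenic acid and far shorter than a nonbonded contact. The sulfur-sulfur bond should be broken enough to let the thiocarbonyl form but should not yet be separated. With hydrogen transfer and sulfur-sulfur cleavage both about midway, the forecaster concluded that the transition state would be central.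

Now to the calculation. As a convention for everything here, energies are given in electronic energy at ωB97M-V/def2-TZVP//B3LYP-D3(BJ)/def2-SVP in the gas phase and a barrier is counted from the reactant at its lowest located minimum, unless something else is named. The step as a whole carries a reaction energy of 17.3 kcal/mol in electronic energy between the separate, relaxed molecules of the two sides at ωB97M-V/def2-TZVP//B3LYP-D3(BJ)/def2-SVP in the gas phase. Getting to the transition state means a barrier that comes to 25.5 kcal/mol in electronic energy above the reactant at its lowest located minimum at ωB97M-V/def2-TZVP//B3LYP-D3(BJ)/def2-SVP in the gas phase. The blind forecast of 29.0 kcal/mol for the barrier in electronic energy above the reactant at its lowest located minimum at ωB97M-V/def2-TZVP//B3LYP-D3(BJ)/def2-SVP in the gas phase turned out 3.5 kcal/mol too high.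

Next comes the geometry, starting with the oxygen side of the moving hydrogen. Toward the products the path ends with H8-O9 measuring 0.98 Å at the product end of the path, and the optimised transition state has H8-O9 measuring 1.24 Å at the transition state. The forecast of 1.30 Å for H8-O9 turned out 0.06 Å too long, which counts as a hit.

On the carbon side of that hydrogen, the path starts with H8-C8 measuring 1.10 Å at the reactant end of the path and reaches H8-C8 measuring 1.36 Å at the transition state. The sulfur-sulfur link shows S3-S5 measuring 2.24 Å at the reactant end of the path and then S3-S5 measuring 2.56 Å at the transition state. The forecast of 2.55 Å for S3-S5 turned out 0.01 Å too short, which counts as a hit.

The four atoms around the carbon-sulfur axis are described by an angle H8-C8-S3-S5 of -3° at the transition state. The path has a single stage.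

Bond orders are the next thing to read, and the bond orders are of Wiberg's kind, in the IAO basis and the charges are IAO charges, at B3LYP-D3(BJ)/def2-SVP. The three bonds that form or break show H8-O9 with a bond order of 0.44 at the transition state, H8-C8 with a bond order of 0.44 and S3-S5 with a bond order of 0.44. The two remaining ring bonds have C8-S3 with a bond order of 1.29 and S5-O9 with a bond order of 1.11.

How far has each bond come on its way? H8-O9 has made 52% of its change in bond order, and H8-C8 has made 54% of its change in bond order. S3-S5 has made 46% of its change in bond order. Along the path H8-C8 and H8-O9 change together. On average the three forming and breaking bonds stand at 51% of their change in bond order at the transition state, and the calculation assigns a synchronicity of 0.95 at the transition state. The blind forecast that the transition state would be central holds: this is a central transition state.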